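`FC(F)/[CH:3]=[CH:9]/[O:8][CH2:7][CH:4]=[CH2:6]`

The ring where the bonds change has six atoms at the saddle point, C3, C9, O8, C7, C4 and C6, and its shape there is a boat; the step as drawn is `FC(F)/[CH:3]=[CH:9]/[O:8][CH2:7][CH:4]=[CH2:6]>>FC(F)[C@@H:3]([CH2:6][CH:4]=[CH2:7])[CH:9]=[O:8]`.

Read the reactant as a chain. C3 carries the difluoromethyl group and has a double bond to C9. C9 is bonded to O8, O8 to the methylene carbon C7, C7 to C4, and C4 has a double bond to the terminal methylene carbon C6. So this is an allyl vinyl ether, with the difluoromethyl group and O8 trans across the C3-C9 double bond, and C3 and C6 stand at the two ends of a six-atom chain.

Now the product. C3-C6 forms, and this is the new carbon-carbon bond. O8-C7 breaks, and the oxygen parts from the allyl unit. O8 stays on C9: C9-O8 rises to a double bond, C3-C9 drops to a single bond, and C9 ends as an aldehyde carbon. At the other end of the chain, C4-C6 drops to a single bond and C7-C4 rises to a double bond. Note the swap in the allyl unit: C6, the terminal methylene carbon of the reactant, is now the attachment point, and C7, once bonded to oxygen, is now the terminal methylene carbon.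

Count for later: one bond forms, one breaks, four change order, all in the same step. In the product C3 bears a hydrogen, the difluoromethyl group, C9 and C6, four different substituents, so it is a stereocentre, drawn as one enantiomer. Reactant and product are isomers, an ether and an aldehyde with a terminal alkene.

How high is the saddle point between them?

Energies are electronic, at B3LYP-D3(BJ)/def2-SVP; the barrier is counted from the minimum at the reactant end of the path; each number in a solvent rests on single points at the gas-phase geometries and is set against the gas phase; 0.5 kcal/mol or less counts as about the same. For this step the calculation finds a barrier of 30.0 kcal/mol in the gas phase. With the conductor-like model, acetonitrile lowers the barrier by 0.8 kcal/mol; toluene lowers it by 0.5 kcal/mol: the second counts as about the same as in the gas phase. With SMD, acetonitrile lowers the barrier by 0.7 kcal/mol; toluene lowers it by 0.6 kcal/mol. The conductor-like model and SMD lie within 0.5 kcal/mol of each other in the barrier, for each solvent. By charge is meant the IAO charge. The labelled atoms are C3, C9, O8, C7, C4 and C6 as drawn, and at them C3-C6 forms, O8-C7 breaks, C9-O8 and C7-C4 rise to double bonds, and C3-C9 and C4-C6 drop to single bonds. At the transition state the labelled atoms bear 0.17 e more charge, signs aside, than at the reactant end of the path. In every 100 steps computed alike whose labelled atoms bear over 0.10 e more charge, signs aside, at the transition state, acetonitrile in the conductor-like model lowers the barrier in 71, raises it in 9 and leaves it about the same in 20: this step belongs to the 71 with the lower barrier; in SMD acetonitrile lowers this step's barrier.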